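What do people mean by "the barrier" of this step, `N#Cc1c(Nc2cc(F)ccc2Oc2ccccc2)sn[c:5]1[O-:7].C[CH2:4][Br:2]>>C[CH2:4][O:7][c:5]1nsc(Nc2cc(F)ccc2Oc2ccccc2)c1C#N.[Br-:2]`, and is there one number for it?

Look at the bonds. O7-C4 forms and C4-Br2 breaks. In the reactants O7 bears the negative charge and is bonded to C5 of the substrate, while C4 is the methylene carbon of the bromoethane and carries Br2. In the products O7 joins C5 to C4, and Br2 stands alone as bromide.

The change drawn is a halide displacement at carbon by an aryloxide.

One saddle point lies between these two sides, and its height can be quoted as several numbers, all of them correct. In which kind of energy is the height given? Above what is it counted?

To have common ground, counting starts at the separated molecules, with gas-phase electronic energy, except where stated. Both energies and geometries were obtained with OrbMol v2, which is a neural network potential. On that footing this step has a barrier of 4.6 kcal/mol in electronic energy above the isolated molecules. The path was traced from a single initial conformer.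

Now leave the bare electronic energy and turn to free energy. In the treatment of low modes after Grimme, the entropy of each vibration lies between that of a harmonic oscillator and that of a free rotor, the softer the vibration, the closer to the rotor, while zero-point energy and enthalpy stay harmonic. The barrier measured from the separate molecules rises by 13.3 kcal/mol when free energy (298 K and 1 atm, low modes treated after Grimme) takes the place of electronic energy. The step then has a barrier of 17.9 kcal/mol in free energy above the separate molecules.

And what if the count begins with the two partners bound to each other, in place of the separated molecules? From the complex of both partners the electronic barrier is 13.0 kcal/mol higher than from the separated molecules. Back in electronic energy, the step has a barrier of 17.6 kcal/mol in electronic energy above the two partners' complex. The free-energy counterpart is a barrier of 17.9 kcal/mol in free energy above the two partners' complex. The potential imitates ωB97M-V/def2-TZVPD.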